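`COC(=O)C[N+:4](=[CH2:5])[O-:6].C/[CH:3]=[CH:7]/C=O`

Two new bonds have to be made here: C5-C3 forms and O6-C7 forms. Beyond that, C5-N4 drops to a single bond and C3-C7 drops to a single bond. The partners are `COC(=O)C[N+:4](=[CH2:5])[O-:6]`, which carries the methylene end C5 and the negatively charged oxygen O6 on either side of the positively charged N4, and `C/[CH:3]=[CH:7]/C=O`, whose double bond C3-C7 has a methyl group on C3 and the aldehyde group on C7. The outcome as drawn is the saturated five-membered ring of `COC(=O)C[N:4]1[CH2:5][C@@H:3](C)[C@H:7](C=O)[O:6]1`. At the saddle point the reacting atoms form a ring of five, in the exo arrangement, with the aldehyde carbonyl group s-cis to the C3-C7 double bond.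

How high is the hill between these structures? And what does anyone mean by the barrier, when one saddle point can carry several numbers? A convention comes before any answer: what follows is electronic energy at ωB97M-V/def2-TZVP on geometries from B3LYP-D3(BJ)/def2-SVP in the gas phase wherever nothing else is named, with each barrier counted from the separated molecules.

On those terms the calculation finds a 10.4 kcal/mol barrier in electronic energy above the separated molecules at ωB97M-V/def2-TZVP//B3LYP-D3(BJ)/def2-SVP in the gas phase. That is the bare starting figure, and the kinds of energy can now be walked through one at a time. With the vibrational ground level included, the same saddle point shows a 12.2 kcal/mol barrier in electronic energy with zero-point energy above the separated molecules at ωB97M-V/def2-TZVP//B3LYP-D3(BJ)/def2-SVP in the gas phase. The thermal step after that leads to an 11.5 kcal/mol barrier in enthalpy above the separated molecules at ωB97M-V/def2-TZVP//B3LYP-D3(BJ)/def2-SVP in the gas phase. Then comes the quantity a chemist usually wants, a 25.1 kcal/mol barrier in free energy (harmonic, 1 atm) above the separated molecules at ωB97M-V/def2-TZVP//B3LYP-D3(BJ)/def2-SVP in the gas phase. The size of that last move is also available on the geometry's own footing: going from electronic energy to free energy (harmonic, 1 atm) at B3LYP-D3(BJ)/def2-SVP in the gas phase raises the barrier, counted from the separated molecules, by 14.7 kcal/mol.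

Soft vibrations can be handled differently. In the treatment after Grimme, the entropy of each vibration is placed between that of a harmonic oscillator and that of a free rotor, closer to the rotor the softer the vibration is, while zero-point energy and enthalpy stay harmonic. Treated that way, the computed result is a 25.8 kcal/mol barrier in free energy (low modes after Grimme, 1 atm) above the separated molecules at ωB97M-V/def2-TZVP//B3LYP-D3(BJ)/def2-SVP in the gas phase. With the other standard state it becomes a 23.9 kcal/mol barrier in free energy (low modes after Grimme, 1 M) above the separated molecules at ωB97M-V/def2-TZVP//B3LYP-D3(BJ)/def2-SVP in the gas phase.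

What do other methods say on the very same geometries? Side by side, the barrier in electronic energy above the separated molecules in the gas phase, always with the saddle point and the minima on both sides as optimised at B3LYP-D3(BJ)/def2-SVP, comes to 2.9 kcal/mol at B3LYP-D3(BJ)/def2-SVP, 9.6 kcal/mol at B3LYP-D3(BJ)/def2-TZVP, 9.2 kcal/mol at ωB97X-D/6-311+G(d,p), 5.1 kcal/mol at ωB97X-D/def2-SVP and 10.4 kcal/mol at ωB97M-V/def2-TZVP. Against the method that produced the geometries, in electronic energy in the gas phase, the change from B3LYP-D3(BJ)/def2-SVP to B3LYP-D3(BJ)/def2-TZVP//B3LYP-D3(BJ)/def2-SVP raises the barrier, counted from the separated molecules, by 6.8 kcal/mol. Likewise, in electronic energy in the gas phase, the change from B3LYP-D3(BJ)/def2-SVP to ωB97X-D/6-311+G(d,p)//B3LYP-D3(BJ)/def2-SVP raises the barrier, counted from the separated molecules, by 6.3 kcal/mol. For the remaining pair, in electronic energy in the gas phase, the change from B3LYP-D3(BJ)/def2-SVP to ωB97X-D/def2-SVP//B3LYP-D3(BJ)/def2-SVP raises the barrier, counted from the separated molecules, by 2.2 kcal/mol.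

What does a surrounding medium do to the figure? For the first solvent model, going from the gas phase to a conductor-like polarizable continuum model of toluene at B3LYP-D3(BJ)/def2-SVP, in electronic energy, raises the barrier, counted from the separated molecules, by 2.3 kcal/mol. In its second description, going from the gas phase to the SMD (solvation model based on density) continuum model of toluene at B3LYP-D3(BJ)/def2-SVP, in electronic energy, raises the barrier, counted from the separated molecules, by 2.8 kcal/mol. For the other solvent, going from the gas phase to a conductor-like polarizable continuum model of acetonitrile at B3LYP-D3(BJ)/def2-SVP, in electronic energy, raises the barrier, counted from the separated molecules, by 4.5 kcal/mol. Finally, going from the gas phase to the SMD (solvation model based on density) continuum model of acetonitrile at B3LYP-D3(BJ)/def2-SVP, in electronic energy, raises the barrier, counted from the separated molecules, by 4.1 kcal/mol.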